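`[F:4][C:8][Cl:7].C[Si](C)(C)C[SiH3:1]`

Start with the drawing. Carbon C8 carries F4 and Cl7 and no hydrogen. Silicon Si1 carries three hydrogens, H1 among them, and a methylene group that links it to a second silicon bearing three methyl groups. The step to work through is `[F:4][C:8][Cl:7].C[Si](C)(C)C[SiH3:1]>>C[Si](C)(C)C[SiH2:1][C@@H:8]([F:4])[Cl:7]`. Partner A is `[F:4][C:8][Cl:7]`, which bears F4, Cl7 and C8, and partner B is `C[Si](C)(C)C[SiH3:1]`, which bears Si1 and H1. The step drawn here, read from left to right, is an insertion of a singlet carbene into the Si-H bond of a hydrosilane.

Setting the two sides against each other, two bonds form, C8-Si1 and C8-H1, and one breaks, Si1-H1. F4 and Cl7 stay on C8 as drawn, so C8 ends up with four neighbours: F4, Cl7, the former H1 and Si1. That leaves plenty to ask. Charges are IAO charges and bond orders are Wiberg bond orders in the IAO basis, at B3LYP-D3(BJ)/def2-SVP. Does this go through in one move, or is there an intermediate on the way? How long are the three bonds at the top of the path, and how far has each come there?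

On the first question, the path runs in one stage. The optimised saddle structure has 2.62 Å for C8-Si1 and 1.17 Å for C8-H1 and 1.87 Å for Si1-H1 at the transition state. For comparison, the path opens with Si1-H1 at 1.49 Å at the reactant end of the path. The product has C8-Si1 at 1.92 Å at the product end of the path and C8-H1 at 1.10 Å.

Now the progress of each bond. At the transition state, Si1-H1 and C8-H1 are about equally far along. In the calculation, C8-Si1 stands at 66% of its change in bond order at the transition state. Over all the bonds in play, the three forming and breaking bonds have made 74% of their change in bond order on average, and the transition state is late.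

Which partner gives electrons? The gap from the HOMO of partner B to the LUMO of partner A at B3LYP-D3(BJ)/def2-SVP, 4.9 eV, is smaller than the gap from the HOMO of partner A to the LUMO of partner B at B3LYP-D3(BJ)/def2-SVP, 8.4 eV, and partner B has given up 0.38 e of charge at the transition state. What does it cost to bend each partner into shape? For the energies, the level is ωB97M-V/def2-TZVP//B3LYP-D3(BJ)/def2-SVP in the gas phase, the energies are given in free energy (low modes after Grimme, 1 M) and a barrier is counted from the complex of the two partners, unless something else is named. On the cost of bending, the electronic distortion energy of partner B at B3LYP-D3(BJ)/def2-SVP in the gas phase, 17.6 kcal/mol, is larger than that of partner A, 2.3 kcal/mol.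

How high is the climb for the synthetic chemist reading this? The calculation puts it at a 13.4 kcal/mol barrier in free energy (low modes after Grimme, 1 M) above the complex of the two partners at ωB97M-V/def2-TZVP//B3LYP-D3(BJ)/def2-SVP in the gas phase. And where does the step end? It ends with a -61.1 kcal/mol reaction energy in free energy (low modes after Grimme, 1 M) between the minima at the two ends of the path at ωB97M-V/def2-TZVP//B3LYP-D3(BJ)/def2-SVP in the gas phase.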